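The bonds to be made and broken in `CO/[CH:5]=[CH:7]/COC/[CH:2]=[CH:3]/[C:6](F)=[CH2:4]>>CO[C@@H:5]1[CH2:4][C:6](F)=[CH:3][C@H:2]2COC[C@H:7]21` can be read off the labels. Two bonds form, C4-C5 and C2-C7. C4-C6, C3-C2 and C5-C7 each drop to a single bond, and C6-C3 rises to a double bond. No bond is lost altogether.

As drawn, from left to right, this step is an intramolecular Diels-Alder reaction.

The four-carbon unit C2, C3, C6, C4 carries the fluorine on C6, and the two-carbon unit C5, C7 carries the methoxy group on C5. A tether of methylene, ether oxygen and methylene joins C7 to C2. In the product, a six-membered ring of C2, C3, C6, C4, C5 and C7 shares the C2-C7 bond with a five-membered ring that holds the ether oxygen.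

The saddle point and the minima on both sides were optimised at B3LYP-D3(BJ)/def2-SVP in the gas phase, and the saddle point has a cis ring fusion. Every other level in this discussion is a single point on those structures. How far does the barrier differ from level to level on these structures, and in which direction? How high is it at each level? What reaction energy does each level give?

Unless the sentence names something else, read every energy as electronic energy at B3LYP-D3(BJ)/def2-SVP in the gas phase and every barrier as measured from the reactant at its lowest located minimum.

Two of the other levels keep the basis set of the geometry's own level and change the functional, and two keep the functional and change the basis set. Take the shared basis set to begin with: from B3LYP-D3(BJ)/def2-SVP to B3LYP/def2-SVP//B3LYP-D3(BJ)/def2-SVP the barrier, counted from the reactant at its lowest located minimum, rises by 5.8 kcal/mol; both barriers are in electronic energy in the gas phase. That basis set also serves the next level, and from B3LYP-D3(BJ)/def2-SVP to ωB97X-D/def2-SVP//B3LYP-D3(BJ)/def2-SVP the barrier, counted from the reactant at its lowest located minimum, rises by 3.5 kcal/mol; both barriers are in electronic energy in the gas phase. Turning to the shared functional, from B3LYP-D3(BJ)/def2-SVP to B3LYP-D3(BJ)/6-31G(d)//B3LYP-D3(BJ)/def2-SVP the barrier, counted from the reactant at its lowest located minimum, moves by 0.1 kcal/mol: the two values count as about the same; both barriers are in electronic energy in the gas phase. For the remaining level, from B3LYP-D3(BJ)/def2-SVP to B3LYP-D3(BJ)/def2-TZVP//B3LYP-D3(BJ)/def2-SVP the barrier, counted from the reactant at its lowest located minimum, rises by 2.6 kcal/mol; both barriers are in electronic energy in the gas phase.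

Now the barriers themselves, in that order. The reference point is a barrier that comes to 29.4 kcal/mol above the reactant at its lowest located minimum, in electronic energy at B3LYP-D3(BJ)/def2-SVP in the gas phase. The first of the four shifts belongs to a barrier that comes to 35.2 kcal/mol above the reactant at its lowest located minimum, in electronic energy at B3LYP/def2-SVP//B3LYP-D3(BJ)/def2-SVP in the gas phase. Next comes a barrier that comes to 32.9 kcal/mol above the reactant at its lowest located minimum, in electronic energy at ωB97X-D/def2-SVP//B3LYP-D3(BJ)/def2-SVP in the gas phase. The pair with the shared functional opens with a barrier that comes to 29.3 kcal/mol above the reactant at its lowest located minimum, in electronic energy at B3LYP-D3(BJ)/6-31G(d)//B3LYP-D3(BJ)/def2-SVP in the gas phase. It closes with a barrier that comes to 32.0 kcal/mol above the reactant at its lowest located minimum, in electronic energy at B3LYP-D3(BJ)/def2-TZVP//B3LYP-D3(BJ)/def2-SVP in the gas phase.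

The other end of the path is the product, taken through the same levels in the same order. The calculation starts from a reaction energy of -32.8 kcal/mol between the reactant and the product, each at its lowest located minimum, in electronic energy at B3LYP-D3(BJ)/def2-SVP in the gas phase. Beside it stands a reaction energy of -28.7 kcal/mol between the reactant and the product, each at its lowest located minimum, in electronic energy at B3LYP/def2-SVP//B3LYP-D3(BJ)/def2-SVP in the gas phase. The next entry is a reaction energy of -41.0 kcal/mol between the reactant and the product, each at its lowest located minimum, in electronic energy at ωB97X-D/def2-SVP//B3LYP-D3(BJ)/def2-SVP in the gas phase. With the shared functional there is a reaction energy of -32.8 kcal/mol between the reactant and the product, each at its lowest located minimum, in electronic energy at B3LYP-D3(BJ)/6-31G(d)//B3LYP-D3(BJ)/def2-SVP in the gas phase. The series ends with a reaction energy of -27.1 kcal/mol between the reactant and the product, each at its lowest located minimum, in electronic energy at B3LYP-D3(BJ)/def2-TZVP//B3LYP-D3(BJ)/def2-SVP in the gas phase. Outside that comparison, ωB97M-V/def2-TZVP, which benchmarks usually find more accurate, gives this step a barrier of 34.5 kcal/mol and a reaction energy of -36.8 kcal/mol on the same geometries.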